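Bonds to sort out in `COC(OC)[C:1](=[O:10])[CH:6]=[C:9]=[O:5].FC(F)(F)[CH:3]=[O:7]>>COC(OC)[C:1]1=[CH:6][C:9](=[O:5])[O:7][C@H:3](C(F)(F)F)[O:10]1`: O10-C3 forms and C9-O7 forms, and those are the two new bonds. No pair of atoms comes apart in this step. The rest is a reshuffling of order: C1-C6 rises to a double bond, while O10-C1, C6-C9 and C3-O7 each drop to a single bond.

Left side, atom by atom. C1 is a ketone carbon carrying the dimethoxymethyl group, double-bonded to O10 and single-bonded to C6. C6 carries one hydrogen and is double-bonded to C9, and C9 is double-bonded to O5 as well, so C6, C9 and O5 make up the ketene end of the molecule. The other molecule is trifluoroacetaldehyde: C3 carries a hydrogen and the trifluoromethyl group and is double-bonded to O7.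

Right side: walk the ring as drawn. C1, C6, C9, O7, C3, O10 and back to C1 makes six atoms, four carbons and two oxygens. C9-O5 is drawn as a double bond on both sides, with O5 outside the ring. C3 now carries O7 and O10 along with its hydrogen and the trifluoromethyl group, and it is the one stereocentre drawn in the product. C1 keeps the dimethoxymethyl group and C6 keeps its hydrogen.

Bookkeeping for these atoms: the left side has four double bonds (O10-C1, C6-C9, C9-O5, C3-O7) and the right side has two (C1-C6, C9-O5). Two double bonds are gone, and two new single bonds stand in their place. The pairing worth remembering: the ketone oxygen O10 ends up on the aldehyde carbon C3, and the aldehyde oxygen O7 ends up on the central ketene carbon C9.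

How high is the barrier to closing this ring?

Each number in a solvent rests on single points at the gas-phase geometries, in electronic energy at B3LYP-D3(BJ)/def2-SVP, and is set against the gas phase; the barrier is counted from the complex of the two partners; up to 0.5 kcal/mol counts as about the same. For this ring closure the calculation finds a barrier of 5.5 kcal/mol in the gas phase. In the conductor-like model acetonitrile raises the barrier by 0.3 kcal/mol and toluene raises it by 0.2 kcal/mol: both count as about the same as in the gas phase. In SMD acetonitrile raises the barrier by 0.2 kcal/mol and toluene raises it by 0.2 kcal/mol: both count as about the same as in the gas phase. For each solvent the two continuum models, the conductor-like one and SMD, give barriers within 0.5 kcal/mol of each other. By charge is meant the IAO charge. The labelled atoms are the ketone carbon C1 with its oxygen O10, the ketene carbons C6 and C9 with O5 on C9, and the aldehyde carbon C3 with its oxygen O7; at them O10-C3 and C9-O7 form, C1-C6 rises to a double bond, and O10-C1, C6-C9 and C3-O7 drop to a single bond. The labelled atoms bear about as much charge, whatever its sign, at the transition state as at the reactant end of the path. Of every 100 steps computed alike whose labelled atoms bear about as much charge, signs aside, at the transition state, acetonitrile in the conductor-like model lowers the barrier in 47, leaves it about the same in 35 and raises it in 18: this step is one of the 35 with about the same barrier; in SMD acetonitrile leaves this step's barrier about the same.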